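Notes to self on this fragmentation. Start with what `C[CH:2]([NH:8][N:4]=O)[CH3:1]` shows as drawn. C2 is the central carbon of an isopropyl group: it bears the methyl carbon C1, a second methyl group, one hydrogen and the nitrogen N8. N8 carries one hydrogen and is bonded to N4, and N4 is doubly bonded to an oxygen, so a nitroso group hangs on the amine nitrogen. The products are `[H]/[N:8]=[CH:2]/C` and `O=[N:4][CH3:1]`.

Reading the bookkeeping off these drawings: C2-C1 breaks and N8-N4 breaks, while C1-N4 forms, so the methyl group leaves C2 and ends up on the nitroso nitrogen. C2-N8 rises to a double bond, which gives the imine fragment. The four atoms C1, C2, N8 and N4 are the ones involved, and at the saddle point the reacting atoms form a ring of four atoms.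

Questions to carry along: how high is the barrier for such a methyl shift, and how far does the number depend on the level that is named with it?

Convention before any energy: the level is B3LYP-D3(BJ)/def2-SVP in the gas phase and the energies are given in electronic energy, unless something else is named; a barrier is counted from the minimum at the reactant end of the path. All other levels are single points on the stationary points optimised there.

At the geometry's own level the saddle point has a barrier of 76.1 kcal/mol in electronic energy above the minimum at the reactant end of the path at B3LYP-D3(BJ)/def2-SVP in the gas phase. The two ends of the path are separated by a reaction energy in electronic energy between the minima at the two ends of the path at B3LYP-D3(BJ)/def2-SVP in the gas phase that comes to 26.4 kcal/mol.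

Next level. The single points yield a barrier of 81.7 kcal/mol in electronic energy above the minimum at the reactant end of the path at M06-2X/def2-TZVP//B3LYP-D3(BJ)/def2-SVP in the gas phase. As for the shift, in electronic energy in the gas phase, the change from B3LYP-D3(BJ)/def2-SVP to M06-2X/def2-TZVP//B3LYP-D3(BJ)/def2-SVP raises the barrier, counted from the minimum at the reactant end of the path, by 5.5 kcal/mol. For the products against the reactant I note a reaction energy in electronic energy between the minima at the two ends of the path at M06-2X/def2-TZVP//B3LYP-D3(BJ)/def2-SVP in the gas phase that comes to 24.9 kcal/mol.

Third level. Here the calculation finds a barrier of 80.9 kcal/mol in electronic energy above the minimum at the reactant end of the path at ωB97M-V/def2-TZVP//B3LYP-D3(BJ)/def2-SVP in the gas phase. The end points are linked by a reaction energy in electronic energy between the minima at the two ends of the path at ωB97M-V/def2-TZVP//B3LYP-D3(BJ)/def2-SVP in the gas phase that comes to 23.9 kcal/mol. Against the geometry's own level, in electronic energy in the gas phase, the change from B3LYP-D3(BJ)/def2-SVP to ωB97M-V/def2-TZVP//B3LYP-D3(BJ)/def2-SVP raises the barrier, counted from the minimum at the reactant end of the path, by 4.7 kcal/mol.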